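Question: how closely can the barrier of the rearrangement `[H]/N=[CH:4]\[O:9][NH:6]O>>[H]/N=[CH:4]\[N@@H+:6](O)[O-:9]` be estimated from its class of reactions, and how do the lengths at its saddle point compare with those of the class?

Start with the structures. The reactant `[H]/N=[CH:4]\[O:9][NH:6]O` is a chain. The carbon C4 carries one hydrogen, holds a double bond to an imine nitrogen and is singly bonded to the oxygen O9. O9 is bonded in turn to the nitrogen N6, and N6 bears one hydrogen and a hydroxyl group. In the product `[H]/N=[CH:4]\[N@@H+:6](O)[O-:9]` the carbon C4 is attached directly to N6. N6 now has four neighbours and a formal positive charge, while O9 is bonded to N6 alone and carries a formal negative charge. Two changes are therefore read off the drawings. N6-C4 forms. C4-O9 breaks. The carbon moves from the oxygen to the neighbouring nitrogen, and the three reacting atoms C4, O9 and N6 form a ring of three atoms at the transition state.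

How high is the climb through such a ring? On the convention of the energies, barriers are counted from the minimum at the reactant end of the path; unless something else is named they are given in electronic energy, in the gas phase, at ωB97M-V/def2-TZVP//B3LYP-D3(BJ)/def2-SVP. For this rearrangement the calculation finds a 48.1 kcal/mol barrier in electronic energy above the minimum at the reactant end of the path at ωB97M-V/def2-TZVP//B3LYP-D3(BJ)/def2-SVP in the gas phase. The charge-separated product comes with a reaction energy of 21.7 kcal/mol in electronic energy between the minima at the two ends of the path at ωB97M-V/def2-TZVP//B3LYP-D3(BJ)/def2-SVP in the gas phase. As for the place of the summit on the path, the saddle point is late.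

What could have been said of this barrier with the class alone to go by?

The class is defined by the bonds that form, break and change their bond order (N6-C4 forms, C4-O9 breaks, and N6-O9 changes its bond order), by one reactant molecule and by the RGD1 data set, computed anew at B3LYP-D3(BJ)/def2-SVP; nothing else is shared by rule. The numbers of the class are counted over the 32 reactions of this class from the RGD1 data set that we have computed anew, each with a path of our own that joins its two ends.

Over these reactions the count yields a median barrier of the class of 52.5 kcal/mol in electronic energy above the minimum at the reactant end of the path. Toward the upper end of the spread stands a 90th-percentile barrier of the class of 74.7 kcal/mol. Turning to the present case, the class card's estimate of 52.6 kcal/mol for the barrier in electronic energy above the minimum at the reactant end of the path at ωB97M-V/def2-TZVP//B3LYP-D3(BJ)/def2-SVP in the gas phase, made without this reaction, came out 4.5 kcal/mol too high. How reliable is such a figure over the whole set? The test gives a mean absolute error of 7.2 kcal/mol for the card's own estimate of the barrier in electronic energy (the median of the other members), each member left out in turn.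

The lengths come next, and the question is how far apart the reacting atoms stand at the summit. For the forming bond the class has a median N6-C4 length of 1.66 Å at the transition states of the class, between a 10th-percentile N6-C4 length of 1.55 Å and a 90th-percentile N6-C4 length of 1.98 Å. For the breaking bond it has a median C4-O9 length of 1.76 Å. For the forming bond of this reaction, the class card's estimate of 1.71 Å for N6-C4 at the transition state, made without this reaction, came out 0.16 Å too long. For the breaking bond, the class card's estimate of 1.80 Å for C4-O9 at the transition state, made without this reaction, came out 0.09 Å too long. The optimised saddle point itself shows lengths of 1.55 Å for N6-C4 and 1.71 Å for C4-O9 at the transition state.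

Which of the two bonds has come further there? For that measure, the bond orders are of Wiberg's kind, in the IAO basis, at B3LYP-D3(BJ)/def2-SVP. By it, at the transition state, C4-O9 is less advanced than N6-C4.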